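`CC(=O)N(C)[C:2]1=[C:8](C(F)(F)F)[N:10](C)[C:7](=[O:6])[C:9]1=O>>CC(=O)N(C)[C:2](/[C:8](C(F)(F)F)=[N:10]/C)=[C:9]=O.[C-:7]#[O+:6]`

`C[N:10]1[C:7](=[O:6])[C:9](=[O:5])[C:2](C=O)=[C:8]1C(F)(F)F>>C/[N:10]=[C:8](\C(F)(F)F)[C:2](C=O)=[C:9]=[O:5].[C-:7]#[O+:6]`

Read from left to right, both reactions drawn here are of one class: each is a loss of carbon monoxide from a pyrrole-2,3-dione to an imidoylketene.

What stays the same in both reactions is the ring and the way it opens. Each reactant is a five-membered ring of one nitrogen and four carbons. In both, the ring nitrogen N10 bears a methyl group, C8 bears a trifluoromethyl group, and C7 and C9 are the two adjacent carbonyl carbons, with O6 on C7. C2 and C8 are joined by the ring's double bond. In the acetyl(methyl)amino member and the formyl member alike, two bonds break, N10-C7 and C7-C9, and no new bond forms between separate atoms. C7 and O6 depart as carbon monoxide, and C7-O6, drawn double in the ring, is drawn triple in that product. N10-C8 rises to a double bond, C9-C2 rises to a double bond, and C2-C8 drops to a single bond. The open-chain product has C8 as an imine carbon still bearing the trifluoromethyl group, and C9 as the ketene carbon joined to C2. The one group that is changed sits on C2: in the acetyl(methyl)amino member it is the acetyl(methyl)amino group, attached through its nitrogen, and in the formyl member the formyl group, attached through its carbon. Neither broken bond touches C2; it stands next to C9, the atom that loses C7, and its bonds to C8 and C9 both change order.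

The kind of energy and the level stay the same throughout: electronic energy, at B3LYP-D3(BJ)/def2-SVP; for either member a barrier is the height above the reactant at its lowest located minimum; a gap is called only where it is larger than 1.0 kcal/mol; no structure is optimised anew in the solvent model: the geometries are the gas-phase ones.

In the gas phase the calculation gives 49.8 kcal/mol for the acetyl(methyl)amino member and 42.6 kcal/mol for the formyl member; between the two lies a gap of 7.2 kcal/mol, the formyl member being the lower.

In a conductor-like polarizable continuum model of toluene one finds a barrier of 51.7 kcal/mol for the acetyl(methyl)amino member and of 44.7 kcal/mol for the formyl member: the two lie 7.0 kcal/mol apart, and the formyl member has the lower barrier.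

The change from the gas phase to the conductor-like model of toluene moves the acetyl(methyl)amino member's barrier by +1.9 kcal/mol and the formyl member's by +2.1 kcal/mol; the formyl member's barrier less the acetyl(methyl)amino member's makes a gap of -7.2 kcal/mol before the change and of -7.0 kcal/mol after, a move of 0.2 kcal/mol.

For the 202 pairs counted in this class, which 139 reactions make up, 2.7 kcal/mol is the median size of a barrier's move and 0.4 kcal/mol that of a gap's; eight of ten gaps move by 0.9 kcal/mol or less; counted over the 139 pairs whose gap is called in the gas phase: the same order in the conductor-like model of toluene in 134, the other order in none, too close to call in 5; this pair is among those counted.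

As for a further pair of this class, the gap in the conductor-like model of toluene is usually found within 0.9 kcal/mol of the gap in the gas phase; the barriers themselves move at least twice as far: 2.7 kcal/mol in the median against 0.4 kcal/mol; how true the continuum model is lies outside these numbers.

For this pair the gap's move is 0.2 kcal/mol: within the 0.9 kcal/mol of eight in ten; the formyl member has the lower barrier in the gas phase and in the conductor-like model of toluene alike: the order holds.

How often such an estimate holds was counted on some computed cases of the class; for further cases it may hold less often.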